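Question: for the ring closure between `CCC(C)=[N+]=[N-]` and `C#CCO`, how does the barrier differ among the levels applied to one set of optimised structures?

Answer. Start with the groups around the reacting atoms, using the labelled reaction `CC[C:2](C)=[N+:8]=[N-:4].OC[C:9]#[CH:5]>>CC[C@@:2]1(C)[N:8]=[N:4][CH:5]=[C:9]1CO`. In the diazo compound C2 carries an ethyl group and a methyl group and is doubly bonded to N8, which holds the formal positive charge; N4 is the terminal nitrogen and holds the formal negative charge. In the alkyne C9 bears the hydroxymethyl group, and C5 is the terminal carbon with its single hydrogen. Two new bonds are needed to reach `CC[C@@:2]1(C)[N:8]=[N:4][CH:5]=[C:9]1CO`: C2-C9 forms and N4-C5 forms. Along with them C2-N8 drops to a single bond, and the triple bond C9-C5 is drawn as a double bond in the product. In the product C2 has four different neighbours and is a stereocentre. At the saddle point the reacting atoms C2, N8, N4, C5 and C9 form a ring of five atoms.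

The saddle point and the minima on both sides were optimised at B3LYP-D3(BJ)/def2-SVP in the gas phase; every other level is a single point on those structures. Two things are open. What does each change of level do to the barrier? How high is the barrier at each level?

For the convention, energies are given in electronic energy at B3LYP-D3(BJ)/def2-SVP in the gas phase, unless something else is named, and a barrier is counted from the separated molecules.

The shifts come first, with the levels sorted by name. Within the B3LYP family, going from B3LYP-D3(BJ)/def2-SVP to B3LYP/6-31G(d)//B3LYP-D3(BJ)/def2-SVP, in electronic energy in the gas phase, raises the barrier, counted from the separated molecules, by 6.7 kcal/mol. With the dispersion term kept in the name, going from B3LYP-D3(BJ)/def2-SVP to B3LYP-D3(BJ)/6-31G(d)//B3LYP-D3(BJ)/def2-SVP, in electronic energy in the gas phase, lowers the barrier, counted from the separated molecules, by 1.4 kcal/mol. For the triple-zeta basis set, going from B3LYP-D3(BJ)/def2-SVP to B3LYP-D3(BJ)/def2-TZVP//B3LYP-D3(BJ)/def2-SVP, in electronic energy in the gas phase, raises the barrier, counted from the separated molecules, by 2.2 kcal/mol. Turning to the other family of names, going from B3LYP-D3(BJ)/def2-SVP to M06-2X/6-31G(d)//B3LYP-D3(BJ)/def2-SVP, in electronic energy in the gas phase, raises the barrier, counted from the separated molecules, by 1.5 kcal/mol. Finally, going from B3LYP-D3(BJ)/def2-SVP to M06-2X/def2-TZVP//B3LYP-D3(BJ)/def2-SVP, in electronic energy in the gas phase, raises the barrier, counted from the separated molecules, by 4.5 kcal/mol.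

Now the barriers themselves, in the same order. The optimisation level itself yields a barrier of 7.9 kcal/mol in electronic energy above the separated molecules at B3LYP-D3(BJ)/def2-SVP in the gas phase. The single point that comes next has a barrier of 14.5 kcal/mol in electronic energy above the separated molecules at B3LYP/6-31G(d)//B3LYP-D3(BJ)/def2-SVP in the gas phase. Then comes a barrier of 6.5 kcal/mol in electronic energy above the separated molecules at B3LYP-D3(BJ)/6-31G(d)//B3LYP-D3(BJ)/def2-SVP in the gas phase. The third single point shows a barrier of 10.1 kcal/mol in electronic energy above the separated molecules at B3LYP-D3(BJ)/def2-TZVP//B3LYP-D3(BJ)/def2-SVP in the gas phase. The fourth result is a barrier of 9.4 kcal/mol in electronic energy above the separated molecules at M06-2X/6-31G(d)//B3LYP-D3(BJ)/def2-SVP in the gas phase. The fifth is a barrier of 12.3 kcal/mol in electronic energy above the separated molecules at M06-2X/def2-TZVP//B3LYP-D3(BJ)/def2-SVP in the gas phase.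

The reaction energies close the answer, again level by level. The calculation finds a reaction energy of -59.4 kcal/mol in electronic energy between the separate, relaxed molecules of the two sides at B3LYP-D3(BJ)/def2-SVP in the gas phase. The next entry is a reaction energy of -53.8 kcal/mol in electronic energy between the separate, relaxed molecules of the two sides at B3LYP/6-31G(d)//B3LYP-D3(BJ)/def2-SVP in the gas phase. After that stands a reaction energy of -62.5 kcal/mol in electronic energy between the separate, relaxed molecules of the two sides at B3LYP-D3(BJ)/6-31G(d)//B3LYP-D3(BJ)/def2-SVP in the gas phase. The triple-zeta single point has a reaction energy of -52.8 kcal/mol in electronic energy between the separate, relaxed molecules of the two sides at B3LYP-D3(BJ)/def2-TZVP//B3LYP-D3(BJ)/def2-SVP in the gas phase. Then there is a reaction energy of -64.8 kcal/mol in electronic energy between the separate, relaxed molecules of the two sides at M06-2X/6-31G(d)//B3LYP-D3(BJ)/def2-SVP in the gas phase. The series ends with a reaction energy of -56.4 kcal/mol in electronic energy between the separate, relaxed molecules of the two sides at M06-2X/def2-TZVP//B3LYP-D3(BJ)/def2-SVP in the gas phase.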